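In `CC(=O)OCC[C:4]#[CH:5].C1CO[BH:7]O1>>CC(=O)OCC[C:4](=[CH2:5])[B:7]1OCCO1`, two bonds have to be made, C4-B7 and C5-H7, and one broken, B7-H7. The step drawn here, read from left to right, is a hydroboration of an alkyne by a free monomeric borane, boron and hydrogen adding to one side over four centres.

What does the alkyne bring to the reacting carbons? `[CH:5]#[C:4]CCOC(C)=O` is a terminal alkyne. C5 is the end carbon and bears one hydrogen. C4 bears the chain: two methylene groups leading to the alcohol oxygen of an acetate ester.

What does the borane bring? `[BH:7]1OCCO1` is a five-membered ring of B7, two oxygens and two methylene carbons. B7 has three bonds as drawn, one to each ring oxygen and one to H7.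

Which carbon takes which atom, and what is new in `[CH2:5]=[C:4](CCOC(C)=O)[B:7]1OCCO1`? C4 now bears the boron ring as well as the chain. C5 has become a methylene end, with the former H7 beside its original hydrogen. C4-C5, drawn triple in the alkyne, is drawn double here.

Both barriers are electronic energies in the gas phase, counted from the separated molecules, on geometries from B3LYP-D3(BJ)/def2-SVP. From M06-2X/def2-TZVP to ωB97M-V/def2-TZVP this step's barrier goes from 33.5 kcal/mol to 32.6 kcal/mol: by -0.9 kcal/mol. For that change the class's median is -0.7 kcal/mol over 126 steps computed alike; eight of ten lie between -1.6 kcal/mol and -0.2 kcal/mol; this step lies inside that span. The median move of the class, -0.7 kcal/mol, falls short of the allowance in size, so the allowance weighs more; for a next step computed alike, put the ωB97M-V/def2-TZVP barrier at the M06-2X/def2-TZVP barrier plus the class's median, allowance 0.9 kcal/mol: eight of ten or more of the counted steps lay inside. Left as it stands, this step's 33.5 kcal/mol at M06-2X/def2-TZVP lies 0.9 kcal/mol from its barrier at ωB97M-V/def2-TZVP; adding the median gives 32.8 kcal/mol and leaves 0.2 kcal/mol: within the allowance. The 126 steps counted do not include this step.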